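Let us stand at the reactant end of the path and look at the molecule while every bond is still as drawn. You have `C/[N:3]=[C:2](\O)[N:5]=[C:7](C)C`. Read the chain with me. N3 carries a methyl group and is doubly bonded to C2. C2 carries the hydroxyl group and is singly bonded to N5. N5 in turn is doubly bonded to C7, and C7 carries two methyl groups. So the skeleton that matters is a chain of four atoms, N3, C2, N5, C7, with a double bond at each end.

Now look at the product, `C[N:3]1[C:7](C)(C)[N:5]=[C:2]1O`. What has happened? The two ends of the chain have been joined, so a ring of four atoms has closed. C7-N3 forms. C7-N5 drops to a single bond. C2-N5 rises to a double bond. C2-N3 drops to a single bond. That makes four bonds that change, one new and three that are reshuffled around the ring, and the reacting atoms at the transition state make up that same ring of four.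

What do you want to know about such a closure? I put three questions to you. How high is the barrier? Where on the path does the transition state lie? And how long is the C7-N3 contact at the top, and again near the product end?

Two conventions before any figure. On the bonding, by bond order is meant the Wiberg bond order in the IAO basis, by charge the IAO charge. On the energies, what follows is electronic energy at B3LYP-D3(BJ)/def2-SVP in the gas phase wherever nothing else is named, with each barrier counted from the minimum at the reactant end of the path.

Does the path show any halt on the way? The calculation gives a plain reply: the path has a single stage.

Now walk along it and keep your eye on the two ends of the chain, N3 and C7. Where is the top? The calculation finds that at 41% of the stretch of the path in which the bonds change the electronic energy at B3LYP-D3(BJ)/def2-SVP in the gas phase is 34.6 kcal/mol above the minimum at the reactant end of the path, with C7-N3 at 2.10 Å (bond order 0.39). You can take the position of the saddle point from that same place, and judged by how far the bond changes have come, the transition state is early.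

How high is that, stated as a barrier? For the closure the calculation gives a barrier of 34.6 kcal/mol in electronic energy above the minimum at the reactant end of the path at B3LYP-D3(BJ)/def2-SVP in the gas phase. On the same geometries a second treatment gives a barrier of 33.8 kcal/mol in electronic energy above the minimum at the reactant end of the path at ωB97M-V/def2-TZVP//B3LYP-D3(BJ)/def2-SVP in the gas phase.

Past the top, ask how far along the new bond has to travel to its midpoint. According to the calculation, C7-N3 reaches half of its change at 50% of the stretch of the path in which the bonds change.

Then go on toward the product end, where the ring is all but drawn as in the product. Look once again at the distance between N3 and C7, at its bond order, and at where the energy stands. The calculation shows that at 97% of the stretch of the path in which the bonds change the electronic energy at B3LYP-D3(BJ)/def2-SVP in the gas phase is 19.5 kcal/mol above the minimum at the reactant end of the path, with C7-N3 at 1.61 Å (bond order 0.85).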